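`COC(=O)C[C:4]#[N+:2][S-:6].c1cncc([C:9]#[CH:8])c1>>COC(=O)C[c:4]1[n:2][s:6][cH:8][c:9]1-c1cccnc1`

`CCC[C:4]#[N+:2][S-:6].c1cncc([C:9]#[CH:8])c1>>CCC[c:4]1[n:2][s:6][cH:8][c:9]1-c1cccnc1`

The pair shown is made of two reactions of a single class: each time, from left to right as drawn, a 1,3-dipolar cycloaddition of a nitrile sulfide to an alkyne.

The alkyne is the same in the (methoxycarbonyl)methyl member and the propyl member: a pyridine ring is attached to C9, and C9 is triple-bonded to C8, which carries a hydrogen. The other molecule on the left-hand side of each member is a nitrile sulfide, in which C4 is triple-bonded to N2 and N2 is singly bonded to S6, with a formal positive charge on N2 and a formal negative charge on S6. The right-hand side of each member holds one molecule, with a five-membered ring of C4, N2, S6, C8 and C9 and no formal charges. Two bonds form, C4-C9 and S6-C8, and no bond breaks. The C4-N2 and C9-C8 bonds are drawn triple on the left-hand side and as ring bonds on the right-hand side. The one group that is changed is the group on C4. In the (methoxycarbonyl)methyl member it is a methylene carbon bearing a methyl ester group; in the propyl member it is an unbranched chain of three carbons. On the left-hand side this group is bonded directly to C4, an atom whose bonds change. On the right-hand side it stands on the same atom, now the ring carbon bonded to N2 and C9.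

Only the level changes; the reaction energies stay electronic and in the gas phase; lower means further towards the negative; at 1.0 kcal/mol or less apart, two reaction energies are too close to call; a reaction energy is, for both members, the difference between the separate, relaxed molecules of the two sides, left-hand side subtracted from right-hand side; the structures of reactants and products were optimised once, at B3LYP-D3(BJ)/def2-SVP, and both levels use them.

The (methoxycarbonyl)methyl member has a reaction energy of -83.9 kcal/mol at B3LYP-D3(BJ)/def2-SVP, the propyl member one of -78.8 kcal/mol, so that the (methoxycarbonyl)methyl member lies 5.1 kcal/mol lower.

Taken at ωB97M-V/def2-TZVP, the reaction energy is -89.5 kcal/mol in the (methoxycarbonyl)methyl member's case and -84.4 kcal/mol in the propyl member's; the two differ by 5.1 kcal/mol, with the (methoxycarbonyl)methyl member the lower.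

The difference, the propyl member's reaction energy less the (methoxycarbonyl)methyl member's, is what a formal exchange would cost or give: the propyl member's reaction forwards together with the (methoxycarbonyl)methyl member's backwards.

The shifts from B3LYP-D3(BJ)/def2-SVP to ωB97M-V/def2-TZVP are -5.6 kcal/mol (the (methoxycarbonyl)methyl member) and -5.6 kcal/mol (the propyl member); the difference is +5.1 kcal/mol both times: unchanged to the tenth.

Within the class (434 counted pairs from 325 reactions), the median sizes are 6.5 kcal/mol for the shift of a reaction energy and 0.5 kcal/mol for the change of a difference; in eight pairs out of ten the change stays at 1.1 kcal/mol or less; a lower member can be named at B3LYP-D3(BJ)/def2-SVP in 229 pairs: at ωB97M-V/def2-TZVP the same member is lower in 199, the other in 6, and the call is too close in 24; this pair was itself counted for the class.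

On a further pair from this class, carry the difference at B3LYP-D3(BJ)/def2-SVP over unchanged; eight times out of ten the difference at ωB97M-V/def2-TZVP lies within 1.1 kcal/mol of that; of the 229 ranked pairs the ranking survives in 199; for a single reaction energy the median shift is 6.5 kcal/mol: at least twice a difference's 0.5 kcal/mol; the counts compare one setting with the other and give no verdict on either level.

In this pair the difference is the same to the tenth at both settings, within the rule's 1.1 kcal/mol; and the (methoxycarbonyl)methyl member keeps the lower reaction energy from B3LYP-D3(BJ)/def2-SVP to ωB97M-V/def2-TZVP.

How often such an estimate holds was counted on some computed cases of the class; for further cases it may hold less often.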